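`C[Si](C)(C)c1cccc(-[c:8]2[n:9][s:5][c:6](=O)[o:1]2)c1`

We start with what has to go: two bonds break, C8-O1 and S5-C6, in `C[Si](C)(C)c1cccc(-[c:8]2[n:9][s:5][c:6](=O)[o:1]2)c1>>C[Si](C)(C)c1cccc([C:8]#[N+:9][S-:5])c1.O=[C:6]=[O:1]`. On the left we have a five-membered ring attached to an aryl ring that carries a trimethylsilyl group. On the right that five-membered ring is gone, and we have two molecules. C6-O1 rises to a double bond. C8-N9 is drawn as a triple bond on the right, with a formal positive charge on N9 and a formal negative charge on S5. The step drawn here, read from left to right, is a loss of carbon dioxide from a 1,3,4-oxathiazol-2-one to a nitrile sulfide.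

What do we write on the board as the barrier of this step? How high is the saddle point, from which zero do we count it, and how far does the number move when we change the level on the same geometries? And what does a solvent continuum do to it?

Let us fix a convention. The level is ωB97M-V/def2-TZVP//B3LYP-D3(BJ)/def2-SVP in the gas phase and the energies are given in electronic energy, unless something else is named; a barrier is counted from the reactant at its lowest located minimum. With that on the board, the step carries a 40.9 kcal/mol barrier in electronic energy above the reactant at its lowest located minimum at ωB97M-V/def2-TZVP//B3LYP-D3(BJ)/def2-SVP in the gas phase.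

Now the starting point. There is one molecule on the left, and the path has a minimum of its own at its reactant end. From that minimum we write down a 40.9 kcal/mol barrier in electronic energy above the minimum at the reactant end of the path at ωB97M-V/def2-TZVP//B3LYP-D3(BJ)/def2-SVP in the gas phase.

Next we turn to the level of theory. The barrier in electronic energy above the reactant at its lowest located minimum in the gas phase, always with the saddle point and the minima on both sides as optimised at B3LYP-D3(BJ)/def2-SVP, comes to 33.4 kcal/mol at B3LYP-D3(BJ)/def2-SVP, 39.9 kcal/mol at M06-2X/def2-TZVP, 39.5 kcal/mol at PBE0-D3(BJ)/def2-SVP, 40.3 kcal/mol at PBE0-D3(BJ)/def2-TZVP and 40.9 kcal/mol at ωB97M-V/def2-TZVP. Let us take the shifts against the level of the geometry one at a time. We begin with this one: in electronic energy in the gas phase, the change from B3LYP-D3(BJ)/def2-SVP to M06-2X/def2-TZVP//B3LYP-D3(BJ)/def2-SVP raises the barrier, counted from the reactant at its lowest located minimum, by 6.5 kcal/mol. For the second comparison, in electronic energy in the gas phase, the change from B3LYP-D3(BJ)/def2-SVP to PBE0-D3(BJ)/def2-SVP//B3LYP-D3(BJ)/def2-SVP raises the barrier, counted from the reactant at its lowest located minimum, by 6.1 kcal/mol. For the third comparison, in electronic energy in the gas phase, the change from B3LYP-D3(BJ)/def2-SVP to PBE0-D3(BJ)/def2-TZVP//B3LYP-D3(BJ)/def2-SVP raises the barrier, counted from the reactant at its lowest located minimum, by 6.9 kcal/mol.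

Last we surround the molecule with a continuum. Going from the gas phase to a conductor-like polarizable continuum model of acetonitrile at B3LYP-D3(BJ)/def2-SVP, in electronic energy, lowers the barrier, counted from the reactant at its lowest located minimum, by 1.3 kcal/mol. With the other model of that solvent, going from the gas phase to the SMD (solvation model based on density) continuum model of acetonitrile at B3LYP-D3(BJ)/def2-SVP, in electronic energy, lowers the barrier, counted from the reactant at its lowest located minimum, by 1.6 kcal/mol. Turning to the second solvent, going from the gas phase to a conductor-like polarizable continuum model of toluene at B3LYP-D3(BJ)/def2-SVP, in electronic energy, moves the barrier, counted from the reactant at its lowest located minimum, by 0.6 kcal/mol, which counts as about the same. And with its other model, going from the gas phase to the SMD (solvation model based on density) continuum model of toluene at B3LYP-D3(BJ)/def2-SVP, in electronic energy, moves the barrier, counted from the reactant at its lowest located minimum, by 0.9 kcal/mol, which counts as about the same.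

Where does the step lead? We note an 8.0 kcal/mol reaction energy in electronic energy between the minima at the two ends of the path at B3LYP-D3(BJ)/def2-SVP in the gas phase. We also note a 17.0 kcal/mol reaction energy in electronic energy between the minima at the two ends of the path at ωB97M-V/def2-TZVP//B3LYP-D3(BJ)/def2-SVP in the gas phase.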